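`FC(F)[CH2:3][OH:6].Fc1cc(F)cc([N:1]=[CH2:9])c1>>FC(F)[CH:3]=[O:6].Fc1cc(F)cc([NH:1][CH3:9])c1`

`FC(F)[CH2:3][OH:6].Clc1cccc([N:1]=[CH2:9])c1>>FC(F)[CH:3]=[O:6].Clc1cccc([NH:1][CH3:9])c1`

Read from left to right, both reactions drawn here are of one class: each is an uncatalysed transfer of two hydrogens from an alcohol to an imine.

The 3,5-difluorophenyl member and the 3-chlorophenyl member start from the same alcohol and give the same aldehyde. In the alcohol, C3 carries the hydroxyl oxygen O6, the hydrogen H3, a second hydrogen and a difluoromethyl group, and O6 carries H6. The other reactant in each member is an imine: N1 is doubly bonded to C9, a methylene end, and singly bonded to an aromatic ring. The bond changes are the same in both members. H3-C3 breaks and H3-C9 forms, which takes H3 from the alcohol carbon to the imine carbon. O6-H6 breaks and H6-N1 forms, which takes H6 from the alcohol oxygen to the imine nitrogen. C3-O6 rises to a double bond, and C9-N1 drops to a single bond. The aldehyde has C3 doubly bonded to O6, with the difluoromethyl group and one hydrogen on C3. The amine has N1 bonded to the former H6, the ring and C9, and C9 is now a methyl carbon that holds the former H3. The one group that is changed is the aryl group on N1, an atom that forms a new bond in the reaction. In the 3,5-difluorophenyl member the ring bears two fluorines, each meta to the ring carbon bonded to N1. In the 3-chlorophenyl member it bears one chlorine, also meta to that carbon. These halogen atoms lie further off from the reacting atoms, and no bond to them forms or breaks.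

For either member a barrier is the height above the separated molecules; a gap is called only where it is larger than 1.0 kcal/mol; every barrier below is an electronic energy in the gas phase; each structure is the one optimised at B3LYP-D3(BJ)/def2-SVP, whatever the level of its energy.

The barriers at B3LYP-D3(BJ)/def2-SVP are 16.0 kcal/mol for the 3,5-difluorophenyl member and 18.3 kcal/mol for the 3-chlorophenyl member; the 3,5-difluorophenyl member's is the lower by 2.3 kcal/mol.

The 3,5-difluorophenyl member comes to a barrier of 28.2 kcal/mol at ωB97M-V/def2-TZVP, the 3-chlorophenyl member to one of 29.7 kcal/mol; between the two lies a gap of 1.5 kcal/mol, the 3,5-difluorophenyl member being the lower.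

Going from B3LYP-D3(BJ)/def2-SVP to ωB97M-V/def2-TZVP, the barrier of the 3,5-difluorophenyl member moves by +12.2 kcal/mol, that of the 3-chlorophenyl member by +11.4 kcal/mol; the 3-chlorophenyl member's barrier less the 3,5-difluorophenyl member's makes a gap of +2.3 kcal/mol before the change and of +1.5 kcal/mol after, a move of 0.8 kcal/mol.

Among 192 counted pairs that 189 reactions of the class form, a single barrier moves by a median of 11.0 kcal/mol, the gap of a pair by a median of 0.3 kcal/mol, signs left aside; eight of ten gaps stay within 0.7 kcal/mol; the order that is called at B3LYP-D3(BJ)/def2-SVP, in 103 pairs, stands at ωB97M-V/def2-TZVP in 89, is turned round in none and is too close to call in 14; the class's count takes in this pair too.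

If a further pair of this class is in question, the gap at ωB97M-V/def2-TZVP is estimated as the gap at B3LYP-D3(BJ)/def2-SVP, plus or minus 0.7 kcal/mol in eight cases of ten; a single barrier is another matter: its median move, 11.0 kcal/mol, is at least twice the gap's, 0.3 kcal/mol; what is counted is what the change of level does to a pair's gap, not the error of either level.

With 0.8 kcal/mol, the move of this pair's gap lies beyond the allowance of 0.7 kcal/mol; and the order stands: the lower barrier is the 3,5-difluorophenyl member's at B3LYP-D3(BJ)/def2-SVP and at ωB97M-V/def2-TZVP.

How often such an estimate holds was counted on some computed cases of the class; for further cases it may hold less often.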